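Look at the drawing before any number: `C/[N+:4]([CH2-:3])=[CH:1]\[C:7](C)=O.N#CC[CH:2]=[CH2:8]>>C[N:4]1[CH2:3][CH2:8][C@H:2](CC#N)[C@@H:1]1[C:7](C)=O`. C3 is a methylene end of the dipole, and N4 carries a methyl group. C1 carries the acetyl group, and C2 of the alkene carries a cyanomethyl group. What do you change? Only the group on C1: the vinyl member starts from `C=C/[CH:1]=[N+:4](/[CH2-:3])C`. That group sits directly on an atom that receives a new bond. C1-C2 forms, C3-C8 forms, and a ring of five atoms closes.

What would you forecast from these drawings alone? The forecaster reasoned that the acetyl group would pull density out of the dipole. It reasoned that conjugation with the carbonyl would be sacrificed at C1. The forecaster thought that the vinyl group would delocalize the dipole less strongly. The forecaster expected the loss of that conjugation to cost the vinyl member less. The forecaster expected the vinyl member to have the lower barrier, and it guessed a definite size for the gap.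

The setting, unless another is named: electronic energy, ωB97M-V/def2-TZVP//B3LYP-D3(BJ)/def2-SVP, the gas phase, with a barrier measured from the separated molecules. Each member's transition state is the endo one; the exo paths are not compared here. Which member has the lower barrier? The blind forecast that the vinyl member would have the lower barrier holds: the barrier in electronic energy above the separated molecules at ωB97M-V/def2-TZVP//B3LYP-D3(BJ)/def2-SVP in the gas phase for the acetyl member, 3.1 kcal/mol, is higher than that for the vinyl member, -3.4 kcal/mol. Read from one member to the other, the barrier in electronic energy above the separated molecules at ωB97M-V/def2-TZVP//B3LYP-D3(BJ)/def2-SVP in the gas phase of the vinyl member lies 6.5 kcal/mol below that of the acetyl member. Now the size of that gap. The blind forecast of 2.0 kcal/mol for the gap by which the vinyl member would lie below the other, both barriers taken in electronic energy above the separated molecules at ωB97M-V/def2-TZVP//B3LYP-D3(BJ)/def2-SVP in the gas phase, came out 4.5 kcal/mol too small. And with the method used for the geometries? The barrier in electronic energy above the separated molecules at B3LYP-D3(BJ)/def2-SVP in the gas phase for the acetyl member, -2.3 kcal/mol, is higher than that for the vinyl member, -7.2 kcal/mol.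

Now open up each transition state. You have two forming bonds to ask about, C1-C2 at the varied group and C3-C8 at the methylene end. By bond order is meant the Wiberg bond order in the IAO basis, by charge the IAO charge, at B3LYP-D3(BJ)/def2-SVP. How far have they come? On average the two forming bonds stand at 31% of their change in bond order at the transition state of the acetyl member; on average the two forming bonds stand at 26% of their change in bond order at the transition state of the vinyl member. The transition state is early in both members. How evenly do the two bonds change? The synchronicity at the transition state of the vinyl member, 0.79, is larger than that at the transition state of the acetyl member, 0.72. And where does the step end? The reaction energy in electronic energy between the separate, relaxed molecules of the two sides at ωB97M-V/def2-TZVP//B3LYP-D3(BJ)/def2-SVP in the gas phase for the acetyl member, -61.1 kcal/mol, is higher than that for the vinyl member, -70.7 kcal/mol.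

Take the charges atom by atom. C1 carries the varied group: the charge on C1 at the transition state of the acetyl member, -0.17 e, is more negative than that at the transition state of the vinyl member, -0.13 e. Across from it in the new bond stands C2: the charge on C2 at the transition state of the acetyl member, -0.14 e, is more positive than that at the transition state of the vinyl member, -0.18 e. At the alkene's other end, the charge on C8 at the transition state of the acetyl member, -0.31 e, and that at the transition state of the vinyl member, -0.30 e, are about the same. That leaves C3, the methylene end of the dipole: the charge on C3 at the transition state of the acetyl member, -0.19 e, is more positive than that at the transition state of the vinyl member, -0.24 e.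

Does the charge on C3 go along with the barrier here?

In this pair the lower barrier in electronic energy above the separated molecules at ωB97M-V/def2-TZVP//B3LYP-D3(BJ)/def2-SVP in the gas phase goes with the more negative charge on C3 at the transition state.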